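As drawn, `CC(C)[CH:4]([O:9][C:1](C)=O)[NH2:8]` carries three groups on the carbon C4: an isopropyl group, the amino nitrogen N8 and the ester oxygen O9. O9 is bonded in turn to the acyl carbon C1, which bears a methyl group and a carbonyl oxygen. The products are the amide `C[C:1](=O)[NH2:8]` and the aldehyde `CC(C)[CH:4]=[O:9]`. To get from one side to the other, C1-N8 forms, O9-C1 breaks and C4-N8 breaks, while C4-O9 rises to a double bond. The four reacting atoms C1, O9, C4 and N8 make up a ring of four atoms at the transition state.

From the structures alone, the forecaster reasoned that a ring of this size would give poor angles both for attack on the carbonyl carbon and for the departing groups. It reasoned that such an acyl shift should be costly, and it thought that the conversion into an amide and an aldehyde would offset part of the cost. On the sequence, the forecaster argued that the nitrogen should engage the acyl carbon before the ester oxygen could leave, so that the new bond to nitrogen would develop ahead of the cleavage at the ester oxygen. The forecaster inferred that the path would therefore run in two stages, an addition followed by a fragmentation, and that no stable intermediate would lie between them. The transition state was expected to sit midway, with the new bond partly made and the ester bond starting to stretch.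

Before the path is followed, two conventions are needed. For the energies, the level is B3LYP-D3(BJ)/def2-SVP in the gas phase and the energies are given in electronic energy, unless something else is named; a barrier is counted from the minimum at the reactant end of the path. For the electronic descriptors, charges are IAO charges and bond orders are Wiberg bond orders in the IAO basis.

The place to look at on the way up is the contact between the amino nitrogen and the acyl carbon, set against the two bonds that have to go. 25% into the stretch of the path in which the bonds change, the electronic energy at B3LYP-D3(BJ)/def2-SVP in the gas phase stands at 28.0 kcal/mol above the minimum at the reactant end of the path; C1-N8 is 2.06 Å long (bond order 0.19), O9-C1 is 1.49 Å long (0.82), C4-N8 is 1.47 Å long (0.99).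

What matters next is the height of the summit. In the calculation the step has a 46.2 kcal/mol barrier in electronic energy above the minimum at the reactant end of the path at B3LYP-D3(BJ)/def2-SVP in the gas phase. A single-point refinement on the same geometry yields a 47.6 kcal/mol barrier in electronic energy above the minimum at the reactant end of the path at ωB97M-V/def2-TZVP//B3LYP-D3(BJ)/def2-SVP in the gas phase. As to the height, the blind forecast of 34.0 kcal/mol for the barrier in electronic energy above the minimum at the reactant end of the path at B3LYP-D3(BJ)/def2-SVP in the gas phase was 12.2 kcal/mol too low.

Where does the summit stand among the bond changes? The blind forecast that the transition state would be central holds: judged by how far the bond changes have come, the transition state is central.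

The two cleavages can be set against each other, and here the computed path is explicit: along the path C4-N8 lags behind O9-C1. The pair at the acyl carbon is a separate matter: the blind forecast that C1-N8 would change before O9-C1 along the path stays open: the calculation does not settle it. Concerning the profile as a whole, the forecast that the path would run in two stages does not hold: the path has a single stage.

It remains to see where the atoms stand at the product end, where the amide and the aldehyde are the fragments to inspect. 100% into the stretch of the path in which the bonds change, the electronic energy at B3LYP-D3(BJ)/def2-SVP in the gas phase stands at 16.0 kcal/mol above the minimum at the reactant end of the path; C1-N8 is 1.39 Å long (bond order 1.12), O9-C1 is 2.60 Å long (0.01), C4-N8 is 2.42 Å long (0.07).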